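`CC(=O)[C:2](C)=[N+:3]=[N-:4].C[C:6]#[C:9]c1ccccn1`

Both reactions start from the same molecule, `CC(=O)[C:2](C)=[N+:3]=[N-:4]`. Its C2 carries a methyl group and an acetyl group, and N4 is the end nitrogen. Both reactions also use a triple bond C6-C9 with a methyl group on C6. The drawn step for one member is `CC(=O)[C:2](C)=[N+:3]=[N-:4].C[C:6]#[C:9]c1ccccn1>>CC(=O)[C@@:2]1(C)[N:3]=[N:4][C:9](c2ccccn2)=[C:6]1C`. Two bonds form: C2-C6 and N4-C9. C2, N3, N4, C9 and C6 end up in a ring of five atoms. That much I keep fixed.

One thing changes: the group on C9. In one reaction it is 2-pyridyl, in the other (methoxycarbonyl)methyl. The change sits directly on C9, an atom that forms a new bond. C6 is one atom away.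

I have three questions. How high is each barrier? What happens at N4-C9, the bond on the changed atom? What happens at C2-C6, across the triple bond?

I need energies now. What follows is electronic energy at ωB97M-V/def2-TZVP on geometries from B3LYP-D3(BJ)/def2-SVP in the gas phase, with each barrier counted from the separated molecules, wherever nothing else is named. I put the two barriers side by side. Going from the (methoxycarbonyl)methyl member to the 2-pyridyl member raises the barrier in electronic energy above the separated molecules at ωB97M-V/def2-TZVP//B3LYP-D3(BJ)/def2-SVP in the gas phase by 1.1 kcal/mol, from 15.6 kcal/mol to 16.7 kcal/mol. I take one more look at the same pair. The barrier in electronic energy above the separated molecules at B3LYP-D3(BJ)/def2-SVP in the gas phase for the 2-pyridyl member, 13.2 kcal/mol, is higher than that for the (methoxycarbonyl)methyl member, 11.0 kcal/mol.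

Now I turn to the transition states, and I fix my terms for them. The charges are IAO charges and the bond orders are of Wiberg's kind, in the IAO basis, at B3LYP-D3(BJ)/def2-SVP. Where on the path do they stand? The transition state is early in both members.

I start with N4-C9, the bond on the changed atom. How long is it in each structure? N4-C9 at the transition state of the (methoxycarbonyl)methyl member, 2.17 Å, is shorter than that bond at the transition state of the 2-pyridyl member, 2.25 Å. Then I take C2-C6, one atom along from the change. C2-C6 at the transition state of the 2-pyridyl member, 2.21 Å, is shorter than that bond at the transition state of the (methoxycarbonyl)methyl member, 2.29 Å.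

Charges come next. N4 is the atom that bonds to C9, and I look at it now. The charge on N4 at the transition state of the 2-pyridyl member, -0.06 e, is more positive than that at the transition state of the (methoxycarbonyl)methyl member, -0.09 e. I check the three reacting carbons as well. The two members are about the same in the charge on C2, the charge on C6 and the charge on C9, all at the transition state.

Where does the step end? The reaction energy in electronic energy between the separate, relaxed molecules of the two sides at ωB97M-V/def2-TZVP//B3LYP-D3(BJ)/def2-SVP in the gas phase for the (methoxycarbonyl)methyl member, -53.2 kcal/mol, and that for the 2-pyridyl member, -53.3 kcal/mol, are about the same.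

Does the barrier go along with the N4-C9 distance at the transition state?

In this pair the lower barrier in electronic energy above the separated molecules at ωB97M-V/def2-TZVP//B3LYP-D3(BJ)/def2-SVP in the gas phase goes with the shorter N4-C9 distance at the transition state.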